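`F/[CH:1]=[CH:7]/[CH:2]=[CH2:4].CO[C:3]1=[CH:5]CCC1=O`

Six carbons make up the ring in which everything happens: C1, C7, C2 and C4 of the diene `[CH2:4]=[CH:2]/[CH:7]=[CH:1]/F`, and C5 and C3 of the ring alkene in `CO[C:3]1=[CH:5]CCC1=O`. C1 carries the fluorine and C3 carries the methoxy group and sits next to the ketone carbon. C4-C5 forms and C1-C3 forms, C2-C7 rises to a double bond, and C4-C2, C7-C1 and C5-C3 each drop to a single bond. The product is `CO[C@]12C(=O)CC[C@H]1CC=C[C@@H]2F`, and the saddle point located for it is the exo one.

How high is the climb, and what does that figure depend on? A convention comes before any figure: energies are given in electronic energy at ωB97M-V/def2-TZVP//B3LYP-D3(BJ)/def2-SVP in the gas phase, unless something else is named, and a barrier is counted from the separated molecules. On that footing the calculation finds a barrier of 21.9 kcal/mol in electronic energy above the separated molecules at ωB97M-V/def2-TZVP//B3LYP-D3(BJ)/def2-SVP in the gas phase.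

This is the bare energy of the electrons and nuclei at rest. What happens when the vibrations are let in? With the zero-point term the same saddle point shows a barrier of 23.6 kcal/mol in electronic energy with zero-point energy above the separated molecules at ωB97M-V/def2-TZVP//B3LYP-D3(BJ)/def2-SVP in the gas phase. The next kind is the enthalpy of activation, which is the heat content of the transition state minus that of the starting materials, thermal energy of motion included. For this pair it comes out as a barrier of 22.8 kcal/mol in enthalpy above the separated molecules at ωB97M-V/def2-TZVP//B3LYP-D3(BJ)/def2-SVP in the gas phase.

Free energy is the kind that a rate answers to. As for the size of that move, going from electronic energy to free energy (harmonic, 1 atm) at B3LYP-D3(BJ)/def2-SVP in the gas phase raises the barrier, counted from the separated molecules, by 15.4 kcal/mol. At the home level the result is a barrier of 37.4 kcal/mol in free energy (harmonic, 1 atm) above the separated molecules at ωB97M-V/def2-TZVP//B3LYP-D3(BJ)/def2-SVP in the gas phase. How are the softest vibrations handled? Treated the other way, they lead to a barrier of 37.8 kcal/mol in free energy (low modes after Grimme, 1 atm) above the separated molecules at ωB97M-V/def2-TZVP//B3LYP-D3(BJ)/def2-SVP in the gas phase. Which standard state is meant? With the harmonic treatment and the other standard state the computed value is a barrier of 35.5 kcal/mol in free energy (harmonic, 1 M) above the separated molecules at ωB97M-V/def2-TZVP//B3LYP-D3(BJ)/def2-SVP in the gas phase.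

From where is the climb counted? Starting from the complex of the two partners, one obtains a barrier of 23.6 kcal/mol in electronic energy above the complex of the two partners at ωB97M-V/def2-TZVP//B3LYP-D3(BJ)/def2-SVP in the gas phase. In free energy the same starting point goes with a barrier of 28.0 kcal/mol in free energy (harmonic, 1 M) above the complex of the two partners at ωB97M-V/def2-TZVP//B3LYP-D3(BJ)/def2-SVP in the gas phase. At the level of the geometry, counted from the complex of the two partners the barrier in electronic energy at B3LYP-D3(BJ)/def2-SVP in the gas phase is 4.7 kcal/mol higher than counted from the separated molecules. The depth of the complex is no sharp number here: in a double-zeta basis close partners borrow each other's basis functions, and that lowers both the complex and the transition state by a few kcal/mol against the separated molecules.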